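`COC(=O)[NH:7][CH2:9][CH3:2]`

Which bonds have to be made and broken, among C2, H9, C9 and N7, can be read from the drawn reaction `COC(=O)[NH:7][CH2:9][CH3:2]>>COC(=O)[NH+:7]=[CH-:9].[CH4:2]`. The class of this step gathers steps that start from one molecule, drawn from two public data sets and recomputed at one level, in each of which, as here, a carbon-hydrogen bond forms, a carbon-carbon bond breaks, a carbon-hydrogen bond breaks and a carbon-nitrogen single bond becomes a double bond. The sorting looks at the changing bonds and at which of them share an atom, at nothing beyond in the molecule; the members hold up to 10 non-hydrogen atoms. The starting molecule, `[CH3:2][CH2:9][NH:7]C(=O)OC`, is methyl ethylcarbamate: a nitrogen that carries one hydrogen, an ethyl group and a carbonyl carbon whose second oxygen holds a methyl group. N7 is that nitrogen. C9 is the methylene carbon of the ethyl group, bonded to N7, to C2 and to two hydrogens, of which H9 is one. C2 is the methyl carbon at the end of the ethyl group and carries three hydrogens of its own. The methoxycarbonyl group on N7 is the one substituent at the reacting atoms beyond hydrogen and the ethyl carbons. A single molecule enters the step and two molecules leave it. C2-C9 breaks, C9-H9 breaks and C2-H9 forms. C2, now with four hydrogens, is the carbon of methane, `[CH4:2]`. C9-N7 rises to a double bond in `[CH-:9]=[NH+:7]C(=O)OC`, where N7 bears a formal positive charge and C9 bears one hydrogen and a formal negative charge. At the saddle point C2, H9 and C9 form a ring of three atoms, and N7 lies outside it. B3LYP-D3(BJ)/def2-SVP for energies, geometries and harmonic frequencies alike, an ideal gas at 298.15 K and 1 atm; in this class one molecule passes through the saddle point, and barriers count from the minimum at the reactant end of the path. A free energy of activation holds more than the electronic barrier: the changes in zero-point energy and thermal enthalpy, and the entropy change times minus the temperature. The electronic barrier of this step, 82.4 kcal/mol, becomes 77.7 kcal/mol in free energy: the correction amounts to -4.7 kcal/mol. One molecule keeps its translation and nearly all its rotation: the entropy term alone comes to -0.2 kcal/mol. 89 steps of the class are counted: their median correction is -5.5 kcal/mol, and four of five run from -6.4 kcal/mol to -4.3 kcal/mol; this step's correction lies inside that range. With 5.5 kcal/mol taken off, the electronic barrier met the barrier in free energy within 1.2 kcal/mol in at least four of five counted steps; the same serves for a further step of the class. Applied here the rule yields 76.9 kcal/mol, the calculation 77.7 kcal/mol; that leaves 0.8 kcal/mol, which is inside the margin.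

How often such an estimate holds was counted on some computed cases of the class; for further cases it may hold less often.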